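Which of all the numbers quoted for this step is its barrier?

Begin with the ring of atoms in which the bonds change: five atoms, and you can pick them out of the reaction as drawn, `CC[N+:2](=[CH2:9])[O-:1].FC[C:7]#[CH:5]>>CC[N:2]1[CH2:9][C:7](CF)=[CH:5][O:1]1`. Going round, they are O1, N2, C9, C7 and C5. As drawn, from left to right, this step is a 1,3-dipolar cycloaddition of a nitrone to an alkyne. In `[CH2:9]=[N+:2]([O-:1])CC` the methylene carbon C9 is doubly bonded to N2, which carries the positive charge and the ethyl group, and O1 carries the negative charge. In `[CH:5]#[C:7]CF` the triple bond joins C5, which bears a hydrogen, to C7, which bears the fluoromethyl group. Two bonds form: C9-C7 and O1-C5. C9-N2 drops to a single bond, and the triple bond C7-C5 becomes a double bond. The product, `CC[N:2]1[CH2:9][C:7](CF)=[CH:5][O:1]1`, is a ring of five atoms with the ethyl group still on N2.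

Between the two ends lies a saddle point, and your question is about its height. How high is it above the separated molecules? Does that height stay the same from one kind of energy to the next? Which way does each change of kind move it?

Let us fix a convention. Here the level is ωB97M-V/def2-TZVP//B3LYP-D3(BJ)/def2-SVP in the gas phase, energies are told in electronic energy and a barrier is measured from the separated molecules, save where something else is named. This step then has a barrier that comes to 11.1 kcal/mol above the separated molecules, in electronic energy at ωB97M-V/def2-TZVP//B3LYP-D3(BJ)/def2-SVP in the gas phase. That bare figure is where the ladder starts.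

Zero-point energy is the energy of vibration that a molecule keeps even in its lowest state. Counting it, the step has a barrier that comes to 12.6 kcal/mol above the separated molecules, in electronic energy with zero-point energy at ωB97M-V/def2-TZVP//B3LYP-D3(BJ)/def2-SVP in the gas phase. As a shift, going from electronic energy to electronic energy with zero-point energy at B3LYP-D3(BJ)/def2-SVP in the gas phase raises the barrier, counted from the separated molecules, by 1.5 kcal/mol.

Enthalpy is the next rung. Here the step has a barrier that comes to 11.9 kcal/mol above the separated molecules, in enthalpy at ωB97M-V/def2-TZVP//B3LYP-D3(BJ)/def2-SVP in the gas phase. As a shift, going from electronic energy to enthalpy at B3LYP-D3(BJ)/def2-SVP in the gas phase moves the barrier, counted from the separated molecules, by 0.8 kcal/mol: the two values count as about the same.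

The harmonic treatment gives the step a barrier that comes to 24.9 kcal/mol above the separated molecules, in free energy (harmonic, 1 atm) at ωB97M-V/def2-TZVP//B3LYP-D3(BJ)/def2-SVP in the gas phase. Seen as a shift, going from electronic energy to free energy (harmonic, 1 atm) at B3LYP-D3(BJ)/def2-SVP in the gas phase raises the barrier, counted from the separated molecules, by 13.8 kcal/mol. With the low modes treated after Grimme, the step has a barrier that comes to 25.4 kcal/mol above the separated molecules, in free energy (low modes after Grimme, 1 atm) at ωB97M-V/def2-TZVP//B3LYP-D3(BJ)/def2-SVP in the gas phase.

The standard state is the remaining rung. On the molar scale, the harmonic treatment gives a barrier that comes to 23.0 kcal/mol above the separated molecules, in free energy (harmonic, 1 M) at ωB97M-V/def2-TZVP//B3LYP-D3(BJ)/def2-SVP in the gas phase. The Grimme treatment on that scale gives a barrier that comes to 23.5 kcal/mol above the separated molecules, in free energy (low modes after Grimme, 1 M) at ωB97M-V/def2-TZVP//B3LYP-D3(BJ)/def2-SVP in the gas phase.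

All of these describe one and the same saddle point, so a barrier is named properly only with its kind of energy beside it.

Where does the step lead? The step shows a -46.7 kcal/mol reaction energy between the minima at the two ends of the path, in electronic energy at ωB97M-V/def2-TZVP//B3LYP-D3(BJ)/def2-SVP in the gas phase. The same path has a -44.2 kcal/mol reaction energy between the minima at the two ends of the path, in electronic energy at B3LYP-D3(BJ)/def2-SVP in the gas phase.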